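Let us begin with what the board shows. The ylide `[CH2-:9]/[N+:5](C)=[CH:3]\C#N` has three atoms to watch: C3 carries the cyano group, N5 carries a methyl group and the positive charge, and C9 is a bare methylene end with the negative charge. The alkene `[CH2:7]=[CH:8]C1CC1` ends in C7, an unsubstituted methylene, and its other alkene carbon, C8, carries the group we vary. Two bonds form, C3-C7 and C9-C8, and C7-C8 and C3-N5 each drop to a single bond. The product `CN1C[C@@H](C2CC2)C[C@H]1C#N` has a five-membered ring.

Our change sits directly on a reacting atom. C8 bears a cyclopropyl group in one member and a tert-butyl group in the other, as in `[CH2:7]=[CH:8]C(C)(C)C`, and C8 is an end of the new bond C9-C8.

What should that do? The forecaster reasoned that electronic differences between the two groups should be minor. It judged that the three methyl groups of the tert-butyl group would press around the forming C9-C8 bond and raise the barrier. The forecaster pictured the cyclopropyl group as smaller and flatter, with bent ring bonds that could donate some electron density into the alkene. The forecaster concluded that the cyclopropyl member would have the lower barrier, and it guessed a figure for the gap between the two.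

Barriers are counted from the separated molecules; unless something else is named they are given in electronic energy, in the gas phase, at ωB97M-V/def2-TZVP//B3LYP-D3(BJ)/def2-SVP. The blind forecast that the cyclopropyl member would have the lower barrier holds: the barrier in electronic energy above the separated molecules at ωB97M-V/def2-TZVP//B3LYP-D3(BJ)/def2-SVP in the gas phase for the cyclopropyl member, 2.1 kcal/mol, is lower than that for the tert-butyl member, 4.4 kcal/mol. As for the size of the gap, the blind forecast of 3.0 kcal/mol for the gap by which the cyclopropyl member would lie below the other, both barriers taken in electronic energy above the separated molecules at ωB97M-V/def2-TZVP//B3LYP-D3(BJ)/def2-SVP in the gas phase, came out 0.7 kcal/mol too large, which counts as a hit. Going from cyclopropyl to tert-butyl on C8, the barrier in electronic energy above the separated molecules at ωB97M-V/def2-TZVP//B3LYP-D3(BJ)/def2-SVP in the gas phase of the tert-butyl member lies 2.3 kcal/mol above that of the cyclopropyl member.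

Now we turn to the two transition states. The bond to ask about now is C9-C8, at the carbon that carries the changed group. Then comes C3-C7, at the unsubstituted end of the alkene. Bond orders are Wiberg bond orders in the IAO basis, at B3LYP-D3(BJ)/def2-SVP. For these two bonds and for the evenness of the step, the two members are about the same in the mean share of their change in bond order that the two forming bonds have made, the share of its change in bond order that C3-C7 has made, the share of its change in bond order that C9-C8 has made and the synchronicity, all at the transition state. On the position along the path, the transition state is early in both members.

Next we look at where the step ends, and there the reaction energy in electronic energy between the separate, relaxed molecules of the two sides at ωB97M-V/def2-TZVP//B3LYP-D3(BJ)/def2-SVP in the gas phase for the cyclopropyl member, -65.2 kcal/mol, and that for the tert-butyl member, -64.5 kcal/mol, are about the same. We close on the two barriers at the level of the geometries, where the barrier in electronic energy above the separated molecules at B3LYP-D3(BJ)/def2-SVP in the gas phase for the cyclopropyl member, -1.2 kcal/mol, is lower than that for the tert-butyl member, 1.1 kcal/mol.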